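Student: What has to happen to the bonds in `[BH3-:6][NH3+:1].C/[N:9]=[CH:4]/CC1OCCO1>>[BH2:6][NH2:1].C[NH:9][CH2:4]CC1OCCO1`, and how high is the climb?

Tutor: Start with the groups around the reacting atoms. Partner A is `[BH3-:6][NH3+:1]`, which bears H1, N1, H6 and B6, and partner B is `C/[N:9]=[CH:4]/CC1OCCO1`, which bears C4 and N9. In partner A, N1 bears H1 and a formal plus charge, B6 bears H6 and a formal minus charge, and N1 and B6 are bonded to each other. In partner B, N9 bears a methyl group and is double-bonded to C4, and C4 bears a methylene group. That methylene group leads to a ring of five atoms, two of them oxygen.

As drawn, from left to right, this step is a transfer of two hydrogens from an amine borane to an imine.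

Two bonds form, H1-N9 and H6-C4, and two break, H1-N1 and B6-H6. C4-N9 drops to a single bond. This leaves several questions open. How long are these bonds at the saddle point? Do the two hydrogens cross in one motion, or one after the other? Where between reactant and product does the saddle point lie?

Before we look, a note on terms: charges are IAO charges and bond orders are Wiberg bond orders in the IAO basis, at B3LYP-D3(BJ)/def2-SVP. The optimised structure of the transition state has 1.35 Å for H1-N9 and 1.49 Å for H6-C4 and 1.24 Å for H1-N1 and 1.36 Å for B6-H6 at the transition state. The two breaking bonds start from H1-N1 at 1.04 Å at the reactant end of the path and B6-H6 at 1.23 Å. The two forming bonds end up as H1-N9 at 1.02 Å at the product end of the path and H6-C4 at 1.11 Å.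

How far has the whole change come at that point? On average the four forming and breaking bonds stand at 39% of their change in bond order at the transition state, with a synchronicity of 0.98 at the transition state. The saddle point is early. As for the two hydrogens, along the path H1-N9 and H6-C4 change together, and along the path the bonds change in one stage.

Which bonds carry the motion across the saddle? The structure has a single imaginary frequency of 1296i cm-1. H1-N9 makes up 42% of the stretching of the four forming and breaking bonds in the imaginary mode, and H1-N1 makes up 40% of the stretching of the four forming and breaking bonds in the imaginary mode.

What happens to the charges on the two atoms that end up bare of a partner or gain one? N9 carries a charge of -0.26 e on N9 at the reactant end of the path and then a charge of -0.38 e on N9 at the transition state. B6 carries a charge of -0.36 e on B6 at the reactant end of the path and then a charge of -0.22 e on B6 at the transition state.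

Now for your second question, the height. What follows is electronic energy at ωB97M-V/def2-TZVP on geometries from B3LYP-D3(BJ)/def2-SVP in the gas phase wherever nothing else is named, with each barrier counted from the complex of the two partners. The climb comes out as a barrier in electronic energy above the complex of the two partners at ωB97M-V/def2-TZVP//B3LYP-D3(BJ)/def2-SVP in the gas phase that comes to 23.1 kcal/mol.

And what does it cost to bend each partner into shape? The electronic distortion energy of partner B at B3LYP-D3(BJ)/def2-SVP in the gas phase, 13.0 kcal/mol, is smaller than that of partner A, 29.4 kcal/mol. Against this cost stands an electronic interaction energy of -40.7 kcal/mol between the two distorted partners at the transition state at B3LYP-D3(BJ)/def2-SVP in the gas phase.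

Where does the step end? The calculation places the far end of the path at a reaction energy in electronic energy between the minima at the two ends of the path at ωB97M-V/def2-TZVP//B3LYP-D3(BJ)/def2-SVP in the gas phase that comes to -22.2 kcal/mol.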